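Take the step as drawn, `[CH:5]#[N+:7][CH2-:4].CC(C)(C)O[C:6](C)=[CH2:1]>>CC(C)(C)O[C@:6]1(C)[CH:5]=[N:7][CH2:4][CH2:1]1`, and start with what sits on the reacting atoms. In the first molecule, C4 is a methylene end with the negative formal charge, bonded to N7, which bears the positive charge. C5, on the other side of N7, carries one hydrogen. In the second molecule, C1 is a methylene end, while C6 carries a methyl group and, through oxygen, a tert-butoxy group. What must change? C5-C6 forms and C4-C1 forms. The product `CC(C)(C)O[C@]1(C)C=NCC1` holds a ring of five atoms. The step drawn here, read from left to right, is a 1,3-dipolar cycloaddition of a nitrile ylide to an alkene.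

How high should the barrier be? The forecaster reasoned that both partners were electron rich and only moderately matched. It thought that the methyl and tert-butoxy groups on C6 would hamper the approach. Against that, the forecaster judged nitrile ylides to be highly reactive. And what should the step release? The forecaster reasoned that two new sigma bonds would replace one carbon-carbon pi bond and the weak pi system of the dipole. That exchange should be strongly exothermic. It expected the new quaternary centre at C6 and the lost conjugation between the oxygen lone pair and the alkene to reduce the gain somewhat.

Now, what does the calculation find? Here the level is ωB97M-V/def2-TZVP//B3LYP-D3(BJ)/def2-SVP in the gas phase, energies are told in electronic energy and a barrier is measured from the separated molecules, save where something else is named. On the way to the ring you meet a barrier of 13.5 kcal/mol in electronic energy above the separated molecules at ωB97M-V/def2-TZVP//B3LYP-D3(BJ)/def2-SVP in the gas phase. The blind forecast of 11.0 kcal/mol for the barrier in electronic energy above the separated molecules at ωB97M-V/def2-TZVP//B3LYP-D3(BJ)/def2-SVP in the gas phase turned out 2.5 kcal/mol too low.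

Does that figure depend on the method? Keep the structures and change the level. With the saddle point and the minima on both sides kept as optimised at B3LYP-D3(BJ)/def2-SVP, the barrier in electronic energy above the separated molecules in the gas phase comes to 10.6 kcal/mol at B3LYP-D3(BJ)/def2-SVP, 16.3 kcal/mol at B3LYP/6-31G(d), 10.5 kcal/mol at M06-2X/6-31G(d), 11.2 kcal/mol at PBE0-D3(BJ)/def2-TZVP and 13.5 kcal/mol at ωB97M-V/def2-TZVP. Take the shifts one at a time. Going from B3LYP-D3(BJ)/def2-SVP to B3LYP/6-31G(d)//B3LYP-D3(BJ)/def2-SVP, in electronic energy in the gas phase, raises the barrier, counted from the separated molecules, by 5.7 kcal/mol. Next, going from B3LYP-D3(BJ)/def2-SVP to M06-2X/6-31G(d)//B3LYP-D3(BJ)/def2-SVP, in electronic energy in the gas phase, moves the barrier, counted from the separated molecules, by 0.1 kcal/mol: the two values count as about the same. Last, going from B3LYP-D3(BJ)/def2-SVP to PBE0-D3(BJ)/def2-TZVP//B3LYP-D3(BJ)/def2-SVP, in electronic energy in the gas phase, moves the barrier, counted from the separated molecules, by 0.6 kcal/mol: the two values count as about the same.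

Where does the step lead? The path ends in a reaction energy of -64.1 kcal/mol in electronic energy between the minima at the two ends of the path at ωB97M-V/def2-TZVP//B3LYP-D3(BJ)/def2-SVP in the gas phase. You also find a reaction energy of -55.9 kcal/mol in electronic energy between the minima at the two ends of the path at B3LYP-D3(BJ)/def2-SVP in the gas phase. The step delivers a reaction energy of -69.7 kcal/mol in electronic energy between the separate, relaxed molecules of the two sides at ωB97M-V/def2-TZVP//B3LYP-D3(BJ)/def2-SVP in the gas phase. The blind forecast of -62.0 kcal/mol for the reaction energy in electronic energy between the separate, relaxed molecules of the two sides at ωB97M-V/def2-TZVP//B3LYP-D3(BJ)/def2-SVP in the gas phase turned out 7.7 kcal/mol too high.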